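`C[C:6]#[CH:3].CCC[S:8][OH:9]>>CCC[S@@:8](/[CH:3]=[CH:6]/C)=[O:9]`

`C[C:6]#[CH:3].C1CC1[S:8][OH:9]>>C/[CH:6]=[CH:3]/[S@:8](C1CC1)=[O:9]`

Taken from left to right as drawn, each of the two reactions is a syn addition of a sulfenic acid to an alkyne over five centres, giving the vinyl sulfoxide.

Both left-hand sides hold the same alkyne, with C3 as its terminal carbon and C6 as the carbon that bears the methyl group. Beside it stands a sulfenic acid, in which S8 is bonded to O9 and O9 to H9. The right-hand side of each reaction is a single molecule, the vinyl sulfoxide. It has two bonds that the left-hand side lacks, C6-H9 and C3-S8, and O9-H9 is gone. C6-C3 is a triple bond on the left and a double bond on the right, and the sulfur-oxygen bond is drawn double on the right. The one group that is changed is the group on S8: propyl in the propyl member, cyclopropyl in the cyclopropyl member. On each side of both reactions this group is bonded directly to S8, an atom whose bonds change.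

The four reaction energies are computed at B3LYP-D3(BJ)/def2-SVP for the gas phase; the structures of reactants and products were optimised once, at B3LYP-D3(BJ)/def2-SVP, and their harmonic frequencies come from that level too; which member has the lower, that is the more negative, reaction energy is said only for differences above 1.0 kcal/mol; one definition serves both members: right-hand side less left-hand side, taken between the separate, relaxed molecules of the two sides; the zero-point-corrected energy of a molecule is its electronic energy together with what its harmonic vibrations hold at absolute zero.

In electronic energy the propyl member shows a reaction energy of -25.3 kcal/mol, the cyclopropyl member one of -26.3 kcal/mol; with a difference of 1.0 kcal/mol no lower member is named.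

For the reaction energy in the zero-point-corrected energy the calculation returns -22.3 kcal/mol for the propyl member and -23.4 kcal/mol for the cyclopropyl member: a difference of 1.1 kcal/mol, and the cyclopropyl member lies lower.

The difference, the cyclopropyl member's reaction energy less the propyl member's, is what a formal exchange would cost or give: the cyclopropyl member's reaction forwards together with the propyl member's backwards.

Between electronic energy and the zero-point-corrected energy the shifts in reaction energy are +3.0 kcal/mol for the propyl member, +2.9 kcal/mol for the cyclopropyl member; with its sign, the difference is -1.0 kcal/mol before and -1.1 kcal/mol after the change, 0.1 kcal/mol apart.

In this class, where 279 pairs of 200 reactions are counted, this change of the kind of energy shifts a reaction energy by 2.9 kcal/mol and the difference within a pair by 0.1 kcal/mol, median sizes; in eight pairs out of ten the difference changes by at most 0.2 kcal/mol; a lower member can be named in electronic energy in 191 pairs: in the zero-point-corrected energy the same member is lower in 188, the other in none, and the call is too close in 3; this pair was itself counted for the class.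

For a pair of the class that was not counted, carry the difference in electronic energy over unchanged; eight times out of ten the difference in the zero-point-corrected energy lies within 0.2 kcal/mol of that; in 188 of the 191 ranked pairs the lower member stays the same; a difference changes by 0.1 kcal/mol in the median, a reaction energy on its own shifts by 2.9 kcal/mol: at least twice as much; the 0.2 kcal/mol reflects how the differences scatter, not how accurate the harmonic treatment is.

In this pair the difference changes by 0.1 kcal/mol, within the rule's 0.2 kcal/mol; no ranking can be given in electronic energy; in the zero-point-corrected energy the cyclopropyl member is the lower.

How often such an estimate holds was counted on some computed cases of the class; for further cases it may hold less often.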